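Read from the structures, the reaction `C[S:3][O:8][CH2:6][C:5]#[C:7]c1ccccc1F>>C[S@@:3](=[O:8])[C:7](c1ccccc1F)=[C:5]=[CH2:6]` has a methyl group on the sulfur S3 and an ortho-fluorophenyl ring on the alkyne carbon C7. The step drawn here, read from left to right, is a [2,3]-sigmatropic rearrangement of a propargylic sulfenate to an allenyl sulfoxide. In the reactant, S3 is singly bonded to O8, and O8 is singly bonded to the methylene carbon C6. C6 is joined to the alkyne carbon C5, and C5 shares the triple bond with C7. The fluorine stands on the ring carbon next to the one attached to C7. The bond C7-S3 forms, and C6-O8 breaks. C5-C6 rises to a double bond, O8-S3 rises to a double bond, and C7-C5 drops from a triple to a double bond. At the saddle point the reacting atoms form a ring of five atoms. In the product, S3 is a sulfoxide sulfur, drawn as a stereocentre, with O8 as its oxygen and C7 as its new carbon partner. C5 is the central carbon of the allene, and C6 is its terminal methylene. Electronic energies in the gas phase, barriers from the reactant at its lowest located minimum; both levels on geometries from B3LYP-D3(BJ)/def2-SVP. 22.1 kcal/mol at B3LYP-D3(BJ)/def2-SVP, 23.5 kcal/mol at ωB97M-V/def2-TZVP: this step's barrier moves by +1.4 kcal/mol between the two. The moves of 138 steps computed alike in its class have the median +1.5 kcal/mol; eight of ten moves range from -0.5 kcal/mol to +4.0 kcal/mol: this step lies inside that span. The class moves by +1.5 kcal/mol in the median, by less than its allowance; on a single step the median may help or not; for a next step computed alike expect the barrier at ωB97M-V/def2-TZVP within 2.5 kcal/mol of its barrier at B3LYP-D3(BJ)/def2-SVP plus the class's median: it held in eight of ten or more of these steps. Left as they are, this step's two barriers are 1.4 kcal/mol apart; the median puts the sum at 23.6 kcal/mol, a distance of 0.1 kcal/mol: within the allowance. This step belongs to the 138 steps counted.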